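Bonds to make and break in this one, read straight off the labels: `C[CH:3]=[N+:5]=[N-:1].c1ccc(C[C:9]#[CH:6])nc1>>C[C@H:3]1[N:5]=[N:1][C:9](Cc2ccccn2)=[CH:6]1`. The step drawn here, read from left to right, is a 1,3-dipolar cycloaddition of a diazo compound to an alkyne.

New on the product side are two bonds, C3-C6 and N1-C9. Nothing is drawn as breaking outright: C3-N5 drops to a single bond, and C6-C9 drops from a triple to a double bond.

The left-hand molecule is diazoethane, a chain of C3, N5 and N1 with the positive formal charge on N5 and the negative one on N1. C3 is the diazo carbon, and it carries a methyl group and one hydrogen. The right-hand molecule is a terminal alkyne: C6 is the end carbon with its hydrogen, and C9 is the inner carbon. C9 bears a methylene group that leads to a pyridine ring, attached at the ring carbon next to the ring nitrogen.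

The product side is one molecule with a five-membered ring of C3, N5, N1, C9 and C6, and the formal charges on N5 and N1 are gone. Orientation matters for my notes: the methyl-bearing C3 bonds to the unsubstituted end C6, while N1 bonds to C9, the carbon with the pyridylmethyl arm. C3 is the one ring atom with no double bond, and it is a stereocentre, drawn as a single configuration.

For both reaction energies the reactant side's energy is taken off the product side's: a difference between the separate, relaxed molecules of the two sides; everything here is at B3LYP-D3(BJ)/def2-SVP in the gas phase, the geometries and harmonic frequencies too; in this class two molecules become one; each species counts as an ideal gas at 1 atm, 298.15 K. This step has an electronic reaction energy of -57.1 kcal/mol; in free energy it stands at -38.5 kcal/mol: a correction of +18.6 kcal/mol. By itself the entropy term is +15.0 kcal/mol: of two molecules' translation and rotation only one molecule's is left in the product; the rest of the correction, +3.6 kcal/mol, is zero-point energy and thermal enthalpy. Over 22,021 computed steps of every class in which two molecules become one (up to 28 non-hydrogen atoms), the median of the corrections is +18.1 kcal/mol and four in five fall between +16.1 kcal/mol and +19.7 kcal/mol; for a similar step of a class not counted here: add 18.1 kcal/mol to its electronic reaction energy; margin 2.0 kcal/mol. That count is mostly of cycloadditions, though, and a whole class of any kind can lie outside its margin, often at about 15 kcal/mol. The 479 steps counted for this class have their median correction at +17.6 kcal/mol, and four in five of the corrections lie between +15.8 kcal/mol and +19.3 kcal/mol; the step told here stands inside that range. The class's rule gives a further step's reaction energy in free energy as its electronic reaction energy plus 17.6 kcal/mol, give or take 1.8 kcal/mol (how far that range reaches from its median); such a margin covers the correction alone and says nothing of how accurate either reaction energy is. On this step the coarser rule gives -39.0 kcal/mol against -38.5 kcal/mol computed: 0.5 kcal/mol apart, inside the coarser rule's margin of 2.0 kcal/mol. With the class known, -57.1 kcal/mol plus 17.6 kcal/mol comes to -39.5 kcal/mol, which leaves 1.0 kcal/mol to the computed -38.5 kcal/mol, inside the class's margin of 1.8 kcal/mol; on this step the rule by the count of molecules is the closer of the two.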